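How far along its path does the saddle point of this step lie, and does the step go with its class?

Start at the reactant end of the path, where every bond is as drawn on the left of the reaction: `O=c1o[cH:1][cH:7][cH:8][c:2]1Cl.CN(C)C(=O)[C:6]#[CH:4]>>CN(C)C(=O)[C:6]1=[CH:4][C@@H:1]2OC(=O)[C@@:2]1(Cl)[CH:8]=[CH:7]2`.

The step drawn here, read from left to right, is a Diels-Alder reaction of a 2-pyrone with an alkyne.

The pyrone `O=c1o[cH:1][cH:7][cH:8][c:2]1Cl` is a six-membered ring of five carbons and one oxygen. Walk round it from the ring oxygen and you meet C1, C7, C8, C2 and the carbonyl carbon, which closes the ring back onto that oxygen. The four carbons from C1 to C2 carry the diene: a double bond between C1 and C7, a single bond between C7 and C8, and a double bond between C8 and C2. C1 bears a hydrogen and is bonded directly to the ring oxygen. C2 bears the chlorine and is bonded directly to the carbonyl carbon of the ring. C7 and C8 each bear a hydrogen.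

The alkyne `[CH:4]#[C:6]C(=O)N(C)C` has a triple bond between C6 and C4. C4 is the open end and bears a hydrogen. C6 bears the dimethylamide group, joined through that group's carbonyl carbon.

Now read across to the product `CN(C)C(=O)[C:6]1=[CH:4][C@H:1]2[CH:7]=[CH:8][C@:2]1(Cl)C(=O)O2`. Two bonds form: C2-C6 and C1-C4. The ring carbon with the chlorine is joined to the alkyne carbon with the dimethylamide group, and the ring carbon with the oxygen is joined to the alkyne carbon with the hydrogen. In the old ring, C7-C1 drops to a single bond, C2-C8 drops to a single bond, and C8-C7 rises to a double bond. C6-C4 goes from the triple bond of the alkyne to a double bond. The ring oxygen and the carbonyl carbon stay in the product as a bridge. C1 and C2 are now the two bridgeheads of a bicycle, joined by three bridges of two atoms each: C7 and C8, C4 and C6, the ring oxygen and the carbonyl carbon. In the product C2 bears the chlorine, the carbonyl carbon, C8 and C6, with the dimethylamide group on its neighbour C6. C1 bears a hydrogen, the ring oxygen, C7 and C4, with a hydrogen on its neighbour C4.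

How far a bond has come means the share that it has made of its change in Wiberg bond order between the path's two ends; energies are electronic, at B3LYP-D3(BJ)/def2-SVP, in the gas phase, counted from the complex of the two partners. The step has a barrier of 23.4 kcal/mol and a reaction energy of -25.7 kcal/mol. The saddle point has C2-C6 at 2.53 Å (bond order 0.21) and C1-C4 at 2.00 Å (bond order 0.45).

34%: so far, on the mean, the two forming bonds have come at the saddle point; over 375 steps of the class, computed alike, the median is 33%, and the middle eight tenths run from 31% to 34%: this step lies at the upper edge of that span, within a point of its end. Halved at the median of their reaction energies, -32.2 kcal/mol, these steps show a median of 32% at the saddle points of the more downhill half and of 34% in the other half: in this class the bonds have come less far at the saddle points of the more downhill steps; this step is of the less downhill half. Three classes computed alike, in the order of their median reaction energies, each with that median and with the median of how far the bonds have come at its saddle points: a 1,3-dipolar cycloaddition of an azomethine ylide to an alkyne, 131 steps: -67.7 kcal/mol, 20%; this step's class, 375 steps: -32.2 kcal/mol, 33%; a Cope rearrangement, 509 steps: -2.0 kcal/mol, 49%. On a next step of this step's class allow for 2 points to either side of the class's median: eight of ten or more of its steps lie within that; less far the more downhill that next step is.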